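`C/[C:1](N)=[C:5](/[C:4]#[N:9])[NH2:8]`

The bonds of this step: C1-C4 forms, C1-N9 forms, C5-C1 breaks. I start from `C/[C:1](N)=[C:5](/[C:4]#[N:9])[NH2:8]` and want to reach `C[C:1]1(N)[N:9]=[C:4]1[C-:5]=[NH2+:8]`.

I read the reactant. C1 carries a methyl group and an amino group. C1 is joined to C5 by a double bond. C5 carries the amino nitrogen N8 and the cyano carbon C4. C4 is triply bonded to N9.

Now the product. C1 sits in a ring of three atoms with C4 and N9. C1 keeps its methyl group and its amino group. C5 is outside the ring, attached to C4 and N8 only. It is drawn with a negative formal charge, and N8 with a positive one. C4-N9 drops to a double bond. C5-N8 rises to a double bond.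

So C1 lets go of C5 and attaches to both atoms of the cyano group, in the same step. That is the step. I commit to it.

Next point: the setting of the geometries. The saddle point and the two minima beside it were optimised at B3LYP-D3(BJ)/def2-SVP. Every other level is a single point on those structures. For the bookkeeping, energies are given in electronic energy at B3LYP-D3(BJ)/def2-SVP in the gas phase, unless something else is named, and a barrier is counted from the minimum at the reactant end of the path.

What is open? How high is the barrier at the level of the geometries? How much does the number move when the dispersion term is left out? How much does it move at the third level? Where does the product end lie in energy?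

I take the barrier, all three levels side by side: with the saddle point and the minima on both sides kept as optimised at B3LYP-D3(BJ)/def2-SVP, the barrier in electronic energy above the minimum at the reactant end of the path in the gas phase comes to 92.7 kcal/mol at B3LYP-D3(BJ)/def2-SVP, 93.2 kcal/mol at B3LYP/def2-SVP and 90.1 kcal/mol at ωB97M-V/def2-TZVP.

Now the dispersion term alone: at B3LYP-D3(BJ)/def2-SVP, in electronic energy, the D3(BJ) dispersion term moves the barrier, counted from the minimum at the reactant end of the path, by 0.6 kcal/mol, which counts as about the same.

Now the change of level: set against B3LYP-D3(BJ)/def2-SVP, ωB97M-V/def2-TZVP//B3LYP-D3(BJ)/def2-SVP lowers the barrier, counted from the minimum at the reactant end of the path, by 2.5 kcal/mol, both in electronic energy in the gas phase.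

Then the product end. At the geometry's own level the calculation gives a reaction energy in electronic energy between the minima at the two ends of the path at B3LYP-D3(BJ)/def2-SVP in the gas phase that comes to 68.2 kcal/mol. With the dispersion term left out the calculation gives a reaction energy in electronic energy between the minima at the two ends of the path at B3LYP/def2-SVP//B3LYP-D3(BJ)/def2-SVP in the gas phase that comes to 67.3 kcal/mol. For the third level the calculation gives a reaction energy in electronic energy between the minima at the two ends of the path at ωB97M-V/def2-TZVP//B3LYP-D3(BJ)/def2-SVP in the gas phase that comes to 69.5 kcal/mol.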